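`CC[S:7]C.CC(C)[C:8](=[O:9])[O:3][OH:6]`

Bonds to make at S7 and O9, bonds to break at O6: you read them all off `CC[S:7]C.CC(C)[C:8](=[O:9])[O:3][OH:6]>>CC[S@:7](C)=[O:6].CC(C)[C:8]([OH:9])=[O:3]`. The step drawn here, read from left to right, is an oxidation of a sulfide or thiophene at sulfur by a peracid.

What are the two molecules? On the left stands `CC[S:7]C`, ethyl methyl sulfide. Its S7 has two single bonds, one to an ethyl group and one to a methyl group, and carries no oxygen. Beside it stands `CC(C)[C:8](=[O:9])[O:3][OH:6]`, peroxyisobutyric acid. Follow its labels: C8 carries an isopropyl group, a double bond to O9 and a single bond to O3; O3 is bonded to O6, and O6 is bonded to H6.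

Which oxygen does the sulfur take? O6, the peroxide oxygen that bears H6, and not O3 or O9. So S7-O6 forms and O6-O3 breaks. What happens to H6? O6-H6 breaks and H6-O9 forms, which places the hydrogen on the oxygen that is drawn as the carbonyl oxygen of the same peracid molecule. Now look at C8, which makes no new neighbour and has none taken away. Its two oxygens exchange roles: O3-C8 rises to a double bond, and C8-O9 drops to a single bond. The ethyl, methyl and isopropyl groups are drawn the same on both sides.

What is new on the right? In `CC[S@:7](C)=[O:6]`, ethyl methyl sulfoxide, S7 bears a double bond to O6 beside its ethyl and methyl groups, and the drawing gives sulfur one specified configuration. In `CC(C)[C:8](=[O:3])[OH:9]`, isobutyric acid, C8 bears O3 as its carbonyl oxygen and O9 as a hydroxyl oxygen with the former H6 on it.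

Both barriers count from the separated molecules, at B3LYP-D3(BJ)/def2-SVP, with geometries and harmonic frequencies of that level, as ideal gases at 298.15 K and 1 atm each; in this class two molecules meet at the saddle point. A Gibbs free energy of activation adds to the electronic barrier the changes in zero-point energy, thermal enthalpy and, times minus the temperature, entropy. This reaction's barrier: 3.7 kcal/mol in electronic energy, 14.4 kcal/mol in free energy; the correction is +10.7 kcal/mol. By itself the entropy term is +10.8 kcal/mol: two molecules that moved freely are one unit at the saddle point, and that motion is now vibration. 69 reactions of the class are counted: their median correction is +10.5 kcal/mol, and four of five run from +9.8 kcal/mol to +11.9 kcal/mol; here it lies inside that range. Adding 10.5 kcal/mol to the electronic barrier of each of these reactions gave the one in free energy to within 1.4 kcal/mol in at least four cases in five: the margin to keep. For this reaction the sum is 14.2 kcal/mol, the computed barrier 14.4 kcal/mol: a gap of 0.2 kcal/mol, inside the margin.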